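Which bonds have to be made and broken in `O=C[C@]1(F)C[C@H:6]2[CH:8]=[CH:3][C@@H:7]1[C:4](=O)[O:2]2>>O=[C:4]=[O:2].O=C[C@]1(F)C[CH:6]=[CH:8][CH:3]=[CH:7]1`, and what does each reacting atom carry? The step drawn here, read from left to right, is a retro-Diels-Alder loss of carbon dioxide from the bicyclic adduct of a 2-pyrone and an alkene. Two bonds have to break, C7-C4 and C6-O2, and no bond forms between atoms that start apart. The reactant `O=C[C@]1(F)C[C@H:6]2[CH:8]=[CH:3][C@@H:7]1[C:4](=O)[O:2]2` is bicyclic, with C6 and C7 as its bridgeheads, each carrying one hydrogen. Three bridges of two atoms each link them. One is C8 and C3, joined by a double bond. One is the lactone, O2 on C6 and C4 on C7, with C4 also bearing a carbonyl oxygen. The third is a methylene on C6 and, on C7, a carbon bearing fluorine and a formyl group. O2-C4 rises to a double bond in `O=C=O`. C7-C3 and C8-C6 each rise to a double bond, and C3-C8 drops to a single bond. The second product, `O=C[C@@]1(F)[CH:7]=[CH:3][CH:8]=[CH:6]C1`, is a six-membered ring of C6, C8, C3, C7, the fluorinated carbon and the methylene. A barrier is counted from the reactant at its lowest located minimum; the structures are the gas-phase ones throughout, and a solvent model is laid on them in single-point calculations; the barriers told here are electronic energies, all at B3LYP-D3(BJ)/def2-SVP. This step's barrier stands at 29.1 kcal/mol in a conductor-like polarizable continuum model of acetonitrile and at 29.3 kcal/mol in the SMD (solvation model based on density) continuum model of acetonitrile: the change of model shifts the barrier by +0.2 kcal/mol. Across the 400 steps counted in this class, the median shift of the barrier is +0.3 kcal/mol; eight of ten lie between +0.1 kcal/mol and +0.4 kcal/mol; this step is one of the counted; it lies within that span. For a further step that belongs to this class, its barrier in the conductor-like model of acetonitrile plus 0.3 kcal/mol stands for the one in the SMD model of acetonitrile; the margin on that is 0.2 kcal/mol (so far does the span reach from its median); the margin is on the shift alone, not on how true either model is; with 0.2 kcal/mol of margin on 0.3 kcal/mol, eight cases of ten share the sign of the shift, while its size runs from +0.1 kcal/mol to +0.4 kcal/mol. Carried out on this step, the rule gives 29.1 kcal/mol plus 0.3 kcal/mol, that is 29.4 kcal/mol, beside 29.3 kcal/mol computed in the SMD model of acetonitrile, so that 0.1 kcal/mol lies between the two, inside the margin; the barrier in the conductor-like model of acetonitrile, left as it is, lies 0.2 kcal/mol from the value computed in the SMD model of acetonitrile.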